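`C[C:6]#[N+:9][CH2-:3].CC[C:5]#[C:8]C>>CC[C:5]1=[C:8](C)[CH2:3][N:9]=[C:6]1C`

`C[C:6]#[N+:9][CH2-:3].C[C:8]#[C:5]C(F)(F)F>>C[C:6]1=[N:9][CH2:3][C:8](C)=[C:5]1C(F)(F)F`

The two reactions shown share their class: either one, taken from left to right as drawn, is a 1,3-dipolar cycloaddition of a nitrile ylide to an alkyne.

One swap separates the two reactions: the ethyl group on C5 of the alkyne in the ethyl member is a trifluoromethyl group in the trifluoromethyl member. Left-hand side, both members: two separate molecules, the nitrile ylide and the alkyne. In the ylide, N9 stands between the methylene end C3 and C6, with a triple bond to C6 and formal charges on N9 and C3. In the alkyne, C5 and C8 share the triple bond. Right-hand side, both members: one neutral molecule with a five-membered ring. Ring atoms in order: C5, C8, C3, N9, C6, closing back onto C5. The right-hand side has two bonds that the left-hand side lacks: C6-C5 and C3-C8. No pair of bonded atoms comes apart. C5-C8 is triple on the left and double on the right. The carbon-nitrogen bond at C6 is also triple on the left and double on the right. Both formal charges are gone. On each side the changed group sits directly on C5, an atom whose bonds change: on the left an alkyne carbon, on the right a ring atom bonded to C6 and double-bonded to C8.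

Either member's reaction energy is a difference between the separate, relaxed molecules of the two sides: right-hand side less left-hand side; two reaction energies within 1.0 kcal/mol of each other are too close to call; otherwise the more negative one is named as the lower; the reaction energies compared are electronic ones, from the single level B3LYP-D3(BJ)/def2-SVP; the four numbers rest on the structures optimised in the gas phase.

In the gas phase, -90.8 kcal/mol is computed as the reaction energy of the ethyl member, -97.1 kcal/mol as that of the trifluoromethyl member: a difference of 6.3 kcal/mol, and the trifluoromethyl member lies lower.

Taken in a conductor-like polarizable continuum model of toluene, the reaction energy is -90.5 kcal/mol in the ethyl member's case and -96.7 kcal/mol in the trifluoromethyl member's; the difference comes to 6.2 kcal/mol, and the lower value belongs to the trifluoromethyl member.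

The trifluoromethyl member's reaction energy less the ethyl member's equals the energy of an exchange on paper, in which the trifluoromethyl member's reaction runs forwards and the ethyl member's backwards.

From the gas phase to the conductor-like model of toluene, +0.3 kcal/mol is the shift of the ethyl member's reaction energy and +0.4 kcal/mol that of the trifluoromethyl member's; the difference reads -6.3 kcal/mol in the gas phase and -6.2 kcal/mol in the conductor-like model of toluene and so changes by 0.1 kcal/mol.

From 305 reactions of this class 330 pairs were formed and counted: this change of medium shifts a reaction energy by 0.6 kcal/mol and the difference within a pair by 0.2 kcal/mol, median sizes; in eight pairs out of ten the difference changes by at most 0.3 kcal/mol; for the 193 pairs that can be ranked in the gas phase, the ranking in the conductor-like model of toluene is the same in 183, reversed in none and too close to call in 10; this pair was itself counted for the class.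

If a pair is a new one of this class, the difference in the conductor-like model of toluene can be put equal to the one in the gas phase, a rule that is off by 0.3 kcal/mol or less eight times out of ten; the ranking is kept in 183 of 193 ranked pairs; one reaction energy alone shifts by 0.6 kcal/mol in the median, at least double the 0.2 kcal/mol of a difference; agreement between the two settings is counted; the accuracy of the continuum model is a separate matter.

This pair: a change of 0.1 kcal/mol in the difference, within the 0.3 kcal/mol that covers eight pairs in ten; in the gas phase as in the conductor-like model of toluene, the lower reaction energy belongs to the trifluoromethyl member.

How often such an estimate holds was counted on some computed cases of the class; for further cases it may hold less often.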